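The reactant `[N:9]1=[N+:4]([CH2-:3])[CH2:7]1` is a ring of three atoms: N9, N4 and the methylene carbon C7. N4 carries the formal positive charge and, outside the ring, a methylene carbon C3 with the formal negative charge. N9 is drawn with a double bond to N4 and a single bond to C7.

What has to change to reach the open chain `[N:9]([N:4]=[CH2:3])=[CH2:7]`? The ring bond C7-N4 breaks. In the drawing, C3-N4 rises to a double bond, and C7-N9 rises to a double bond as well, while N4-N9 drops to a single bond. The formal charges on N4 and C3 are gone in the product, and both methylene groups end up as the termini of a chain of four heavy atoms. At the saddle point the reacting atoms form a ring of three atoms.

Where do the geometries come from, and how are the energies counted? For everything below, the level is B3LYP-D3(BJ)/def2-SVP in the gas phase and the energies are given in electronic energy, unless something else is named; a barrier is counted from the minimum at the reactant end of the path. The saddle point and the minima on both sides were optimised there, and every other level is a single point on those geometries.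

How high is the climb out of the reactant minimum when C7-N4 opens? With the geometry's own level the calculation gives a barrier of 20.3 kcal/mol in electronic energy above the minimum at the reactant end of the path at B3LYP-D3(BJ)/def2-SVP in the gas phase.

What does the same functional give with the dispersion term left off? The calculation gives a barrier of 20.1 kcal/mol in electronic energy above the minimum at the reactant end of the path at B3LYP/def2-SVP//B3LYP-D3(BJ)/def2-SVP in the gas phase.

And what comes out with the other functional and its basis set? There the calculation gives a barrier of 22.5 kcal/mol in electronic energy above the minimum at the reactant end of the path at M06-2X/def2-TZVP//B3LYP-D3(BJ)/def2-SVP in the gas phase.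

What does the ring opening give back once the chain is reached? With the geometry's own level the calculation gives a reaction energy of -35.0 kcal/mol in electronic energy between the minima at the two ends of the path at B3LYP-D3(BJ)/def2-SVP in the gas phase. The first single point gives a reaction energy of -34.8 kcal/mol in electronic energy between the minima at the two ends of the path at B3LYP/def2-SVP//B3LYP-D3(BJ)/def2-SVP in the gas phase. The second single point gives a reaction energy of -33.0 kcal/mol in electronic energy between the minima at the two ends of the path at M06-2X/def2-TZVP//B3LYP-D3(BJ)/def2-SVP in the gas phase.

How does the barrier move against the geometry's own level? For the first of the two changes, going from B3LYP-D3(BJ)/def2-SVP to B3LYP/def2-SVP//B3LYP-D3(BJ)/def2-SVP, in electronic energy in the gas phase, moves the barrier, counted from the minimum at the reactant end of the path, by 0.2 kcal/mol, which counts as about the same. For the second, going from B3LYP-D3(BJ)/def2-SVP to M06-2X/def2-TZVP//B3LYP-D3(BJ)/def2-SVP, in electronic energy in the gas phase, raises the barrier, counted from the minimum at the reactant end of the path, by 2.1 kcal/mol.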